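`COC(=C\C(F)(F)F)/[CH:2]=[CH:6]\[CH:4]=[CH:8]/[CH3:9]`

The reactant is an open chain of carbons, C9-C8-C4-C6-C2, with double bonds at C2-C6 and C4-C8. C9 is a methyl carbon bonded to C8. C2 carries one hydrogen and is bonded to a carbon that bears a methoxy group and a double bond to a carbon carrying the trifluoromethyl group. The step is drawn as `COC(=C\C(F)(F)F)/[CH:2]=[CH:6]\[CH:4]=[CH:8]/[CH3:9]>>CO/C(=C\C(F)(F)F)[CH2:2]/[CH:6]=[CH:4]\[CH:8]=[CH2:9]`. As drawn, from left to right, this step is a [1,5]-sigmatropic hydrogen shift. H9 leaves C9 and arrives at C2, so the H9-C2 bond forms and the H9-C9 bond breaks. C9-C8 and C4-C6 each rise to a double bond, while C8-C4 and C6-C2 each drop to a single bond.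

From the structures one would expect the conjugation of the chain with the methoxy-bearing carbon to be partly lost as C2 becomes saturated, and that should raise the barrier slightly. The forecaster reasoned that the vinylic substituent on C2 could delocalize radical-like character at the chain ends in the transition state, and that this would offset part of the rise. For the reaction energy, the loss of conjugation and the trade of an internal double bond for a terminal one should make the step uphill.

Energies are given in electronic energy at ωB97M-V/def2-TZVP//B3LYP-D3(BJ)/def2-SVP in the gas phase, unless something else is named, and a barrier is counted from the reactant at its lowest located minimum. For the climb to the saddle point, the calculation gives a 39.8 kcal/mol barrier in electronic energy above the reactant at its lowest located minimum at ωB97M-V/def2-TZVP//B3LYP-D3(BJ)/def2-SVP in the gas phase. The blind forecast of 37.0 kcal/mol for the barrier in electronic energy above the reactant at its lowest located minimum at ωB97M-V/def2-TZVP//B3LYP-D3(BJ)/def2-SVP in the gas phase came out 2.8 kcal/mol too low.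

The kinds of energy come next, starting with a 37.2 kcal/mol barrier in electronic energy with zero-point energy above the reactant at its lowest located minimum at ωB97M-V/def2-TZVP//B3LYP-D3(BJ)/def2-SVP in the gas phase. The enthalpy of activation is the difference in enthalpy between the saddle point and the reactant. For this step the calculation arrives at a 36.3 kcal/mol barrier in enthalpy above the reactant at its lowest located minimum at ωB97M-V/def2-TZVP//B3LYP-D3(BJ)/def2-SVP in the gas phase. Free energy enters as a 38.7 kcal/mol barrier in free energy (harmonic, 1 atm) above the reactant at its lowest located minimum at ωB97M-V/def2-TZVP//B3LYP-D3(BJ)/def2-SVP in the gas phase. The treatment of the low modes brings a 38.4 kcal/mol barrier in free energy (low modes after Grimme, 1 atm) above the reactant at its lowest located minimum at ωB97M-V/def2-TZVP//B3LYP-D3(BJ)/def2-SVP in the gas phase. A change of standard state leads to a 38.4 kcal/mol barrier in free energy (low modes after Grimme, 1 M) above the reactant at its lowest located minimum at ωB97M-V/def2-TZVP//B3LYP-D3(BJ)/def2-SVP in the gas phase.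

The level of theory is the next variable. On the geometries optimised at B3LYP-D3(BJ)/def2-SVP, the saddle point's and those of the minima on both sides, the barrier in electronic energy above the reactant at its lowest located minimum in the gas phase comes to 37.3 kcal/mol at B3LYP-D3(BJ)/def2-SVP, 39.3 kcal/mol at B3LYP-D3(BJ)/6-31G(d), 39.3 kcal/mol at B3LYP-D3(BJ)/def2-TZVP, 40.0 kcal/mol at ωB97X-D/def2-TZVP and 39.8 kcal/mol at ωB97M-V/def2-TZVP.

The continuum models of two solvents come last. Going from the gas phase to the SMD (solvation model based on density) continuum model of acetonitrile at B3LYP-D3(BJ)/def2-SVP, in electronic energy, raises the barrier, counted from the reactant at its lowest located minimum, by 1.5 kcal/mol. For the other solvent, going from the gas phase to the SMD (solvation model based on density) continuum model of toluene at B3LYP-D3(BJ)/def2-SVP, in electronic energy, moves the barrier, counted from the reactant at its lowest located minimum, by 0.8 kcal/mol, which counts as about the same.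

The path ends with a reaction energy of 1.1 kcal/mol in electronic energy between the minima at the two ends of the path at ωB97M-V/def2-TZVP//B3LYP-D3(BJ)/def2-SVP in the gas phase. The step also has a reaction energy of 1.8 kcal/mol in electronic energy between the separate, relaxed molecules of the two sides at ωB97M-V/def2-TZVP//B3LYP-D3(BJ)/def2-SVP in the gas phase. The blind forecast of 6.0 kcal/mol for the reaction energy in electronic energy between the separate, relaxed molecules of the two sides at ωB97M-V/def2-TZVP//B3LYP-D3(BJ)/def2-SVP in the gas phase came out 4.2 kcal/mol too high.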